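`N#CC[N:4]=[N+:7]=[N-:9].CS(=O)(=O)/[CH:3]=[CH:1]/C`

Let us start with the ring in which the bonds change: at the saddle point the reacting atoms N4, N7, N9, C3 and C1 form a ring of five atoms. We draw the two reactants side by side, the azide `N#CC[N:4]=[N+:7]=[N-:9]` and the alkene `CS(=O)(=O)/[CH:3]=[CH:1]/C`. In the azide, N4 carries the methylene group that holds the cyano group, N7 is the middle nitrogen with the formal positive charge, and N9 is the terminal nitrogen with the formal negative charge. In the alkene, C3 bears the methylsulfonyl group and C1 bears a methyl group.

Now we connect the ends. N4-C1 forms, and N9-C3 forms. The bond C1-C3 drops to a single bond, and so does N4-N7. What we get is `CS(=O)(=O)[C@H:3]1[N:9]=[N:7][N:4](CC#N)[C@@H:1]1C`, a five-membered heterocycle in which the formal charges of the azide are gone.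

All the stationary points, the saddle point and the minima on either side of it, were optimised at B3LYP-D3(BJ)/def2-SVP; any other level here is a single point on those structures. Two questions go on the board. How high is the barrier at the geometry's own level? And what do the other levels say about the same step?

Before any energy we fix our convention: what follows is electronic energy at B3LYP-D3(BJ)/def2-SVP in the gas phase wherever nothing else is named, with each barrier counted from the separated molecules.

For the barrier itself, the barrier in electronic energy above the separated molecules in the gas phase, always with the saddle point and the minima on both sides as optimised at B3LYP-D3(BJ)/def2-SVP, comes to 9.4 kcal/mol at B3LYP-D3(BJ)/def2-SVP, 15.1 kcal/mol at B3LYP-D3(BJ)/def2-TZVP and 14.1 kcal/mol at ωB97X-D/def2-SVP.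

Next we turn to the reaction energies, in the same order of levels. At the geometry's own level the calculation finds a -33.6 kcal/mol reaction energy in electronic energy between the separate, relaxed molecules of the two sides at B3LYP-D3(BJ)/def2-SVP in the gas phase. With the other basis set we have a -24.4 kcal/mol reaction energy in electronic energy between the separate, relaxed molecules of the two sides at B3LYP-D3(BJ)/def2-TZVP//B3LYP-D3(BJ)/def2-SVP in the gas phase. The third level yields a -39.1 kcal/mol reaction energy in electronic energy between the separate, relaxed molecules of the two sides at ωB97X-D/def2-SVP//B3LYP-D3(BJ)/def2-SVP in the gas phase.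

Now the shifts in the barrier, written beside each level on the board. For the change of basis set, set against B3LYP-D3(BJ)/def2-SVP, B3LYP-D3(BJ)/def2-TZVP//B3LYP-D3(BJ)/def2-SVP raises the barrier, counted from the separated molecules, by 5.8 kcal/mol, both in electronic energy in the gas phase. For the remaining level, set against B3LYP-D3(BJ)/def2-SVP, ωB97X-D/def2-SVP//B3LYP-D3(BJ)/def2-SVP raises the barrier, counted from the separated molecules, by 4.7 kcal/mol, both in electronic energy in the gas phase.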